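The bonds to be made and broken in this case are those of `C=C/[CH:6]=[N+:5](/C)[CH2-:9].C[C:8]#[C:2]Br>>C=C[C@@H:6]1[N:5](C)[CH2:9][C:2](Br)=[C:8]1C`. Reading across the arrow, C6-C8 forms and C9-C2 forms, and these are the two new bonds. No bond is lost outright. C6-N5 drops to a single bond, and the triple bond C8-C2 drops to a double bond.

The left partner is an azomethine ylide, `C=C/[CH:6]=[N+:5](\[CH2-:9])C`. Its chain runs C6, N5, C9: C6 carries a vinyl group and one hydrogen and is doubly bonded to N5; N5 carries a methyl group and the formal positive charge; C9 is a methylene end with the formal negative charge. The right partner, `C[C:8]#[C:2]Br`, is an alkyne with two unlike ends: C8 bears a methyl group and C2 bears bromine. Two pairings of the ends are thus conceivable, and the reaction as drawn takes one of them: C6 goes to the methyl-bearing C8, and C9 goes to the bromine-bearing C2. At the saddle point the reacting atoms form a ring of five atoms: C6, N5, C9, C2 and C8.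

The product, `C=C[C@H:6]1[C:8](C)=[C:2](Br)[CH2:9][N:5]1C`, holds a five-membered ring that runs N5, C6, C8, C2, C9 and back to N5, with its double bond between C8 and C2. Neither formal charge remains in it. The substituents stay where they stood: vinyl on C6, methyl on N5, methyl on C8, bromine on C2. C6 now bears four different groups, and the product is drawn with one configuration there.

No structure was relaxed in a solvent: each number there rests on single points at the gas-phase geometries and is set against the gas phase; energies are electronic, at B3LYP-D3(BJ)/def2-SVP, the barrier counted from the complex of the two partners; 0.5 kcal/mol or less counts as about the same. For this addition the calculation finds a barrier of 4.6 kcal/mol in the gas phase. Acetonitrile raises the barrier by 0.1 kcal/mol in the conductor-like model and lowers it by 0.4 kcal/mol in SMD: both count as about the same as in the gas phase. Toluene leaves the barrier unchanged to the tenth of a kcal/mol in the conductor-like model and lowers it by 0.4 kcal/mol in SMD: both count as about the same as in the gas phase. Acetonitrile and toluene leave the barrier about where the other does, 0.1 kcal/mol apart, both in the conductor-like model. Charges are IAO charges. The labelled atoms are C6 and C9, the two carbons of the ylide that take up the alkyne, N5 between them, and C8 and C2 of the alkyne; at them C6-C8 and C9-C2 form, C6-N5 drops to a single bond, the triple bond C8-C2 drops to a double bond, and N5-C9 is drawn as a single bond on both sides of the arrow. Signs aside, the labelled atoms bear 0.11 e less charge at the transition state than at the reactant end of the path. Take 100 steps computed alike whose labelled atoms bear over 0.10 e less charge, signs aside, at the transition state: acetonitrile in the conductor-like model lowers the barrier in 31 of them, leaves it about the same in 36 and raises it in 33; this step is among the 36 with about the same barrier; in SMD acetonitrile leaves this step's barrier about the same.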